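`C/[N+:5]([CH2-:4])=[CH:6]\C#N.CC(C)(C)[CH:8]=[CH2:3]>>CC(C)(C)[C@H:8]1[C@H:6](C#N)[N:5](C)[CH2:4][CH2:3]1`

`C/[N+:5]([CH2-:4])=[CH:6]\C#N.C[CH:8]=[CH2:3]>>C[N:5]1[CH2:4][CH2:3][C@H:8](C)[C@H:6]1C#N`

The two reactions shown share their class: either one, taken from left to right as drawn, is a 1,3-dipolar cycloaddition of an azomethine ylide to an alkene.

The single change between the two structures is the group on C8: a tert-butyl group in the tert-butyl member, a methyl group in the methyl member. Each left-hand side holds two separate molecules. One is the azomethine ylide, the same in both members: C4 is a methylene end with a formal negative charge, N5 carries a formal positive charge and a methyl group, and C6, which bears the cyano group, is doubly bonded to that nitrogen. The other is the alkene, in which a double bond joins C8 to the terminal methylene carbon C3. Each right-hand side is one molecule, a five-membered ring with one nitrogen atom. In both members the right-hand side has two new bonds, C6-C8 and C4-C3, and these close the ring through N5, C4, C3, C8 and C6. C8-C3 drops to a single bond; the carbon-nitrogen double bond of the ylide is gone, and so are both formal charges. The changed group stands directly on C8, an atom whose bonds change, on both sides of each reaction: on an alkene carbon at the left, on a ring carbon at the right.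

A difference of 1.0 kcal/mol or less is too close to call; above that, the lower reaction energy is the more negative or less positive one; both reaction energies are defined alike: the difference between the separate, relaxed molecules of the two sides, with the left-hand side subtracted; the reaction energies compared are electronic ones, for the gas phase; the structures of reactants and products were optimised once, at B3LYP-D3(BJ)/def2-SVP, and both levels use them.

The tert-butyl member's reaction energy at B3LYP/def2-SVP amounts to -47.8 kcal/mol, the methyl member's to -50.7 kcal/mol; the difference comes to 2.9 kcal/mol, and the lower value belongs to the methyl member.

For the reaction energy at B3LYP-D3(BJ)/def2-SVP the calculation returns -56.9 kcal/mol for the tert-butyl member and -57.7 kcal/mol for the methyl member, 0.8 kcal/mol from each other: no lower member is named.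

The difference, the methyl member's reaction energy less the tert-butyl member's, is itself a reaction energy: that of a formal exchange, the methyl member's reaction run forwards and the tert-butyl member's run backwards.

As the level changes, the tert-butyl member's reaction energy shifts by -9.1 kcal/mol, the methyl member's by -7.0 kcal/mol; the difference reads -2.9 kcal/mol at B3LYP/def2-SVP and -0.8 kcal/mol at B3LYP-D3(BJ)/def2-SVP and so changes by 2.1 kcal/mol.

In this class, where 381 pairs of 354 reactions are counted, 0.7 kcal/mol is the median size of a difference's change, 7.8 kcal/mol that of a reaction energy's shift; in eight pairs out of ten the change is 1.3 kcal/mol or less; ranking is possible at B3LYP/def2-SVP for 302 pairs: at B3LYP-D3(BJ)/def2-SVP the ranking comes out the same in 269, opposite in 2, too close to call in 31; this pair is part of that count.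

Given a further pair from this class, carry the difference at B3LYP/def2-SVP over unchanged; eight times out of ten the difference at B3LYP-D3(BJ)/def2-SVP lies within 1.3 kcal/mol of that; in 269 of the 302 ranked pairs the lower member stays the same; the 0.7 kcal/mol of a difference compares with 7.8 kcal/mol for a reaction energy on its own: at least double; the 1.3 kcal/mol reflects how the differences scatter, not how accurate either level is.

Held against that rule, this pair's difference changes by 2.1 kcal/mol, outside the rule's 1.3 kcal/mol; at B3LYP/def2-SVP the lower reaction energy belongs to the methyl member; at B3LYP-D3(BJ)/def2-SVP the call is too close.

How often such an estimate holds was counted on some computed cases of the class; for further cases it may hold less often.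

With the geometries unchanged, a better level, ωB97M-V/def2-TZVP, gives reaction energies of -64.8 kcal/mol for the tert-butyl member and -65.2 kcal/mol for the methyl member.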